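The question: for the step `C[N-:9][N+:3]#[C:1]c1ccccc1.CC[C:7]#[CH:5]>>CC[c:7]1[n:9](C)[n:3][c:1](-c2ccccc2)[cH:5]1`, how high is the barrier, how long are the two forming bonds at the transition state, and what does that transition state look like?

The forecaster reasoned that the nitrile imine would add across the triple bond of the alkyne in a single step. The step drawn here, read from left to right, is a 1,3-dipolar cycloaddition of a nitrile imine to an alkyne. Partner A is `C[N-:9][N+:3]#[C:1]c1ccccc1`, which bears C1, N3 and N9, and partner B is `[CH:5]#[C:7]CC`, which bears C5 and C7.

The structures can be read directly. In partner A, C1 carries the phenyl group, N3 is the central atom and N9 carries the methyl group. In partner B, C5 is the terminal alkyne carbon with its hydrogen, and C7 carries the ethyl group. As drawn, C1-C5 forms and N9-C7 forms. The product ring holds C1, N3, N9, C7 and C5, so it has five atoms.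

The forecast on the look of the transition state starts from the energy of the whole step. The forecaster reasoned that no bond would break in the usual sense and that the step should therefore be strongly exothermic. It concluded that the transition state should be early, with long forming bonds.

The forecast on the two lengths starts from the ends of the reacting partners. The forecaster argued that the carbon end of partner A should carry the larger coefficient in the frontier orbital of the dipole. That end was expected to pair with C5, which should also carry the larger coefficient. The ethyl group on C7 was thought to push the phenyl-bearing carbon away from itself. The forecaster inferred that C1-C5 should be clearly more advanced than N9-C7 at the transition state, and that it would therefore be the shorter of the two.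

The forecast on the barrier starts from the character of each partner. The forecaster judged partner A a reactive dipole and partner B an adequate partner for it. The phenyl group was expected to stabilize the dipole somewhat and so to raise the barrier a little, while the ethyl group should hardly disturb the alkyne. From these points the forecaster inferred a value for the electronic barrier above the complex of the two partners.

The calculation starts from the saddle point itself. This structure has a single imaginary frequency of 336i cm-1, and the path runs in one stage.

The first question is the pair of distances. The optimised transition state has C1-C5 measuring 2.32 Å at the transition state. The forecast of 2.20 Å for C1-C5 is 0.12 Å shorter than the calculated value and counts as a hit. At the nitrogen end of the new ring, the same structure has N9-C7 measuring 2.49 Å. The forecast of 2.50 Å for N9-C7 is 0.01 Å longer than the calculated value and counts as a hit. For scale, the finished ring has C1-C5 measuring 1.42 Å at the product end of the path and N9-C7 measuring 1.37 Å.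

The second question is how far the bonds have come. The charges are IAO charges and the bond orders are of Wiberg's kind, in the IAO basis, at B3LYP-D3(BJ)/def2-SVP. The saddle point carries C1-C5 with a bond order of 0.22 at the transition state and N9-C7 with a bond order of 0.16. The bonds inherited from the two partners stand at N3-N9 with a bond order of 1.46, C1-N3 with a bond order of 2.06 and C5-C7 with a bond order of 2.65. C1-C5 has covered 17% of the way to its product bond order, and N9-C7 has covered 13% of the way to its product bond order. On average the two forming bonds stand at 15% of their change in bond order. The same structure has a synchronicity of 0.88 at the transition state. In the motion across the saddle, C1-C5 makes up 67% of the stretching of the two forming bonds in the imaginary mode, and N9-C7 makes up 33% of the stretching of the two forming bonds in the imaginary mode. On the position of the saddle along the path, the blind forecast that the transition state would be early holds: the transition state is early.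

Charges and orbitals describe the partners on their way in. At the carbon end of partner A, the calculation has C1 with a charge of -0.07 e at the reactant end of the path, then C1 with a charge of 0.04 e at the transition state. The methyl-bearing nitrogen shows N9 with a charge of -0.27 e at the reactant end of the path, then N9 with a charge of -0.23 e at the transition state. The terminal alkyne carbon shows C5 with a charge of -0.27 e at the reactant end of the path, then C5 with a charge of -0.27 e at the transition state. The ethyl-bearing carbon shows C7 with a charge of -0.01 e at the reactant end of the path, then C7 with a charge of -0.02 e at the transition state. The frontier levels of the first molecule are the HOMO of partner A at -5.8 eV at B3LYP-D3(BJ)/def2-SVP and the LUMO of partner A at -1.4 eV at B3LYP-D3(BJ)/def2-SVP. Those of the second are the HOMO of partner B at -7.3 eV at B3LYP-D3(BJ)/def2-SVP and the LUMO of partner B at 1.0 eV at B3LYP-D3(BJ)/def2-SVP. The gap from the HOMO of partner B to the LUMO of partner A at B3LYP-D3(BJ)/def2-SVP, 5.8 eV, is smaller than the gap from the HOMO of partner A to the LUMO of partner B at B3LYP-D3(BJ)/def2-SVP, 6.9 eV.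

The energies remain. Energies are given in electronic energy at ωB97M-V/def2-TZVP//B3LYP-D3(BJ)/def2-SVP in the gas phase and a barrier is counted from the complex of the two partners, unless something else is named. The whole step comes out with a -108.8 kcal/mol reaction energy at ωB97M-V/def2-TZVP//B3LYP-D3(BJ)/def2-SVP in the gas phase, in electronic energy, between the minima at the two ends of the path. The climb to the saddle point comes to a 13.4 kcal/mol barrier at ωB97M-V/def2-TZVP//B3LYP-D3(BJ)/def2-SVP in the gas phase, in electronic energy, above the complex of the two partners. The blind forecast of 11.0 kcal/mol for the barrier in electronic energy above the complex of the two partners at ωB97M-V/def2-TZVP//B3LYP-D3(BJ)/def2-SVP in the gas phase lies 2.4 kcal/mol under the calculated value.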